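The forecaster judged the carbonyl carbon next to the difluoromethyl group to be the atom to watch. The step as drawn is `F/[CH:6]=[CH:2]/[CH:1]=[CH2:7].FC(F)[CH:5]=[O:9]>>FC(F)[C@@H:5]1[C@H:6](F)[CH:2]=[CH:1][CH2:7][O:9]1`. The step drawn here, read from left to right, is a hetero-Diels-Alder reaction of a diene with a heterodienophile. Partner A is `[CH2:7]=[CH:1]/[CH:2]=[CH:6]/F`, which bears C1, C2, C6 and C7, and partner B is `[O:9]=[CH:5]C(F)F`, which bears C5 and O9. C5 carries the difluoromethyl group and C6 carries the fluorine. C6 and C7 are the ends of the diene, and C5 and O9 are the two atoms of the carbonyl. Two bonds form, C6-C5 and C7-O9, and they close a six-membered ring that also holds C2 and C1.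

The forecaster reasoned that the difluoromethyl group would pull electron density from the carbonyl. It thought this would make C5 strongly electrophilic and leave the diene as the donor. The forecaster argued that the carbonyl carbon would be far more electrophilic than the oxygen would be nucleophilic. It expected C6-C5 to reach the length of a well-developed forming bond. It expected C7-O9 to stay long, with the oxygen hardly engaged. The forecaster pictured one bond largely made and the other hardly begun, and it expected the two to average out to a central position along the path. The forecaster reasoned that the difluoromethyl group would activate the carbonyl considerably, and it guessed a figure for the barrier on that ground.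

Now the calculation. The saddle point it locates is the endo one, with a single imaginary frequency of 529i cm-1. The path runs in one stage. The optimised structure has C6-C5 at 2.02 Å at the transition state. The forecast of 2.05 Å for C6-C5 came out 0.03 Å too long, which counts as a hit. On the oxygen side sits C7-O9 at 2.08 Å; the forecast of 2.40 Å for C7-O9 came out 0.32 Å too long. For scale, the new ring has C6-C5 at 1.54 Å at the product end of the path and C7-O9 at 1.42 Å. The motion across the saddle splits this way: C6-C5 makes up 62% of the stretching of the two forming bonds in the imaginary mode, and C7-O9 makes up 38% of the stretching of the two forming bonds in the imaginary mode.

Next, how far the bonds have come. The charges are IAO charges and the bond orders are of Wiberg's kind, in the IAO basis, at B3LYP-D3(BJ)/def2-SVP. In those terms the saddle point carries C6-C5 with a bond order of 0.45 at the transition state and C7-O9 with a bond order of 0.33. The carbon chain of partner A carries C2-C1 with a bond order of 1.41, C6-C2 with a bond order of 1.36 and C1-C7 with a bond order of 1.50. The carbonyl of partner B has C5-O9 with a bond order of 1.45. C6-C5 stands at 47% of its change in bond order, and C7-O9 stands at 34% of its change in bond order. On average the two forming bonds stand at 40% of their change in bond order, with a synchronicity of 0.84 at the transition state. On its position along the path, the blind forecast that the transition state would be central holds: the saddle point is central.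

Then the energies. Here the level is ωB97M-V/def2-TZVP//B3LYP-D3(BJ)/def2-SVP in the gas phase, energies are told in electronic energy with zero-point energy and a barrier is measured from the separated molecules, save where something else is named. Over the whole step the calculation has a reaction energy of -28.0 kcal/mol in electronic energy with zero-point energy between the separate, relaxed molecules of the two sides at ωB97M-V/def2-TZVP//B3LYP-D3(BJ)/def2-SVP in the gas phase. Split into distortion and interaction, the 25.3 kcal/mol of electronic energy to distort partner A, the 14.9 kcal/mol of electronic energy to distort partner B and the electronic interaction energy of -24.7 kcal/mol between them add up to the barrier of 15.5 kcal/mol in electronic energy above the separated molecules at B3LYP-D3(BJ)/def2-SVP in the gas phase. A check on the medium: the barrier, counted from the separated molecules, moves by 0.9 kcal/mol on the way from the gas phase into the SMD (solvation model based on density) continuum model of acetonitrile, at B3LYP-D3(BJ)/def2-SVP, in electronic energy: the two values count as about the same. Last, the climb itself across the functionals. With the saddle point and the minima on both sides kept as optimised at B3LYP-D3(BJ)/def2-SVP, the barrier in electronic energy with zero-point energy above the separated molecules in the gas phase comes to 17.6 kcal/mol at B3LYP-D3(BJ)/def2-SVP, 24.1 kcal/mol at B3LYP/6-31G(d), 23.1 kcal/mol at B3LYP-D3(BJ)/def2-TZVP, 24.0 kcal/mol at M06-2X/def2-TZVP and 24.5 kcal/mol at ωB97M-V/def2-TZVP. The blind forecast of 23.0 kcal/mol for the barrier in electronic energy with zero-point energy above the separated molecules at ωB97M-V/def2-TZVP//B3LYP-D3(BJ)/def2-SVP in the gas phase came out 1.5 kcal/mol too low, which counts as a hit.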